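`C=CC[N+:9](=[CH2:2])[O-:4].C/[CH:6]=[CH:1]/C=O`

The ring to watch holds five atoms at the transition state, C2, N9, O4, C1 and C6, and the whole change is drawn as `C=CC[N+:9](=[CH2:2])[O-:4].C/[CH:6]=[CH:1]/C=O>>C=CC[N:9]1[CH2:2][C@@H:6](C)[C@H:1](C=O)[O:4]1`. Start with the partner `C=CC[N+:9](=[CH2:2])[O-:4]`. This is a nitrone. N9 carries an allyl group and a formal positive charge, and it has a double bond to the methylene carbon C2 and a single bond to O4, which carries the formal negative charge. The reactive part of this partner is the chain C2, N9, O4, with a carbon at one end and an oxygen at the other.

The second partner, `C/[CH:6]=[CH:1]/C=O`, is crotonaldehyde. Its carbon-carbon double bond joins C6 and C1 and is drawn trans, with a methyl group on C6 and the aldehyde group on C1.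

The product `C=CC[N:9]1[CH2:2][C@@H:6](C)[C@H:1](C=O)[O:4]1` tells us how the two ends pair up. The methylene carbon C2 is bonded to C6, the carbon with the methyl group. O4 is bonded to C1, the carbon with the aldehyde group. Two bonds form, C2-C6 and O4-C1. C2-N9 drops to a single bond, and C6-C1 drops to a single bond as well. N9-O4 is drawn single on both sides of the arrow.

Now count what is left in the drawn product. Every heavy atom of both partners is still there, and the formal charges on N9 and O4 are gone. The ring as drawn is five-membered, an isoxazolidine, with the ring oxygen bonded directly to the ring nitrogen. C2 keeps its two hydrogens, while C6 and C1 keep one each and are now stereocentres. The allyl double bond and the aldehyde group are drawn the same on both sides. The saddle point in this calculation is of the exo kind, with the aldehyde carbonyl group s-cis to the reacting C6-C1 double bond.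

Each number in a solvent rests on single points at the gas-phase geometries, in electronic energy at B3LYP-D3(BJ)/def2-SVP, and is set against the gas phase; the barrier is counted from the complex of the two partners; up to 0.5 kcal/mol counts as about the same. The calculation finds a barrier of 11.5 kcal/mol in the gas phase. For acetonitrile, the conductor-like model raises the barrier by 0.5 kcal/mol; SMD lowers it by 0.1 kcal/mol: both count as about the same as in the gas phase. For toluene, the conductor-like model raises the barrier by 0.3 kcal/mol; SMD leaves it unchanged to the tenth of a kcal/mol: both count as about the same as in the gas phase. Acetonitrile and toluene leave the barrier 0.2 kcal/mol apart, which counts as about the same, both in the conductor-like model. By charge is meant the IAO charge. The labelled atoms are the methylene carbon C2, the nitrone nitrogen N9 and oxygen O4, and the alkene carbons C6 and C1, where C2-C6 and O4-C1 form and C2-N9 and C6-C1 drop to a single bond. Signs aside, the labelled atoms bear 0.25 e less charge at the transition state than at the reactant end of the path. Take the 7,221 steps computed alike whose labelled atoms bear over 0.10 e less charge, signs aside, at the transition state: in every 100 of them acetonitrile in the conductor-like model lowers the barrier in 31, leaves it about the same in 37 and raises it in 32; this step is among the 37 with about the same barrier; in SMD acetonitrile leaves this step's barrier about the same.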